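`CN(C)C(=O)[C:8]1=[CH:3][C@@H:6](C)[O:9]1>>CN(C)C(=O)[C:8](/[CH:3]=[CH:6]/C)=[O:9]`

`C[C@H:6]1[CH:3]=[C:8]([N+](=O)[O-])[O:9]1>>C/[CH:6]=[CH:3]/[C:8]([N+](=O)[O-])=[O:9]`

Each of the two reactions drawn here, read from left to right, is a four-electron ring opening of a 2H-oxete.

What stays the same in both: the ring and how it opens. Each reactant is a four-membered ring of one oxygen and three carbons, with one double bond in the ring. By the labels, O9 is joined to C8 and C6, C8 is double-bonded to C3, and C6 is the saturated carbon carrying a methyl group. Same bond change for the dimethylcarbamoyl member and the nitro member: O9-C6 breaks, and none forms. Reading the two sides of the drawing, O9-C8 rises to a double bond, C3-C6 rises to a double bond, and C8-C3 drops to a single bond.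

The one group that changes sits on C8. In the dimethylcarbamoyl member it is an amide carbonyl with two methyls on its nitrogen, attached through the carbonyl carbon. In the nitro member it is a nitro group, attached through nitrogen. Note the position: C8 is next to O9, one end of the breaking bond, and C8 is itself in O9-C8 and C8-C3. Products: open chains, with the C3-C6 double bond drawn trans, the methyl on C6, and C8 now a carbonyl carbon still carrying its group.

Every barrier below is an electronic energy in the gas phase; a gap is called only where it is larger than 1.0 kcal/mol; either member's barrier starts from the reactant at its lowest located minimum; no structure is optimised anew for either level: the geometries are those of B3LYP-D3(BJ)/def2-SVP.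

The dimethylcarbamoyl member comes to a barrier of 22.4 kcal/mol at B3LYP-D3(BJ)/def2-SVP, the nitro member to one of 19.9 kcal/mol; between the two lies a gap of 2.5 kcal/mol, the nitro member being the lower.

At B3LYP-D3(BJ)/def2-TZVP the calculation gives 20.8 kcal/mol for the dimethylcarbamoyl member and 18.4 kcal/mol for the nitro member: the two lie 2.4 kcal/mol apart, and the nitro member has the lower barrier.

The dimethylcarbamoyl member's barrier moves by -1.6 kcal/mol from B3LYP-D3(BJ)/def2-SVP to B3LYP-D3(BJ)/def2-TZVP, the nitro member's by -1.5 kcal/mol; taken as the nitro member's barrier less the dimethylcarbamoyl member's, the gap is -2.5 kcal/mol at B3LYP-D3(BJ)/def2-SVP and -2.4 kcal/mol at B3LYP-D3(BJ)/def2-TZVP, a move of 0.1 kcal/mol.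

Taking the counted pairs of the class together, 368 pairs of 264 reactions, a single barrier moves by a median of 1.8 kcal/mol, the gap of a pair by a median of 0.3 kcal/mol, signs left aside; eight of ten gaps stay within 0.6 kcal/mol; among the 296 pairs with a called gap at B3LYP-D3(BJ)/def2-SVP the order is the same at B3LYP-D3(BJ)/def2-TZVP for 291, the other way round for none and too close to call for 5; this pair is one of those counted.

Turning to a further pair of the class, take the gap at B3LYP-D3(BJ)/def2-SVP as the estimate of the gap at B3LYP-D3(BJ)/def2-TZVP, usually to within 0.6 kcal/mol; against a gap's 0.3 kcal/mol, a barrier's own median move is 1.8 kcal/mol: twice as much or more; none of these numbers says how accurate either level is.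

For this pair the gap's move is 0.1 kcal/mol: within the 0.6 kcal/mol that covers eight cases of ten; the nitro member has the lower barrier at B3LYP-D3(BJ)/def2-SVP and at B3LYP-D3(BJ)/def2-TZVP alike: the order holds.

How often such an estimate holds was counted on some computed cases of the class; for further cases it may hold less often.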